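The forecaster thought at once of a cycloaddition in which the dipole's two ends would add across the alkene and a five-membered ring would close in one go. Let us put the structures on the board before we follow that thought. The reaction is `CC[C:9](C)=[N+:8]=[N-:2].CC(=O)O[CH:3]=[CH2:7]>>CC[C@@:9]1(C)[N:8]=[N:2][CH2:7][C@H:3]1OC(C)=O`, and partner A is `CC[C:9](C)=[N+:8]=[N-:2]`, which bears N2, N8 and C9, and partner B is `[CH2:7]=[CH:3]OC(C)=O`, which bears C3 and C7. Reading the drawing, C9 carries an ethyl group and a methyl group, C3 carries the acetoxy oxygen, and C7 is the methylene end of the alkene. The bond C9-C3 forms, and the bond N2-C7 forms. The product `CC[C@@]1(C)N=NC[C@H]1OC(C)=O` holds a ring of five atoms, with the acetoxy group on the carbon next to the fully substituted one.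

Now the reasoning from the structures alone. The forecaster reasoned that joining the doubly alkylated dipole carbon to the alkene carbon bearing the ester oxygen would cost extra. It thought that the barrier should therefore lie above that of an unsubstituted diazoalkane. The forecaster argued that locking the two partners into the ring arrangement would still carry an entropic price when counted from a complex, so it expected a barrier toward the upper end of what cycloadditions show. For the lengths, the forecaster pictured the contact between the unsubstituted ends as the more advanced one, and it expected the contact at the substituted carbons to stay longer. Both forming bonds should, in the forecaster's view, lie in the usual range of such additions. The forecaster concluded that the geometry would stand midway between reactants and ring, so that the transition state would be central.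

We turn to the calculation, geometry before energy. At the saddle point the reacting atoms form a ring of five atoms, and the vibrational analysis finds a single imaginary frequency of 442i cm-1. Within that mode, C9-C3 makes up 54% of the stretching of the two forming bonds in the imaginary mode, and N2-C7 makes up 46% of the stretching of the two forming bonds in the imaginary mode. We take the carbon-carbon contact and ask how long it is. The optimised structure has C9-C3 measuring 2.25 Å at the transition state. On this distance, the forecast of 2.40 Å for C9-C3 was 0.15 Å too long, which counts as a hit. Next we look at the nitrogen end, where the same structure has N2-C7 measuring 2.24 Å. The forecast of 2.22 Å for N2-C7 was 0.02 Å too short, which counts as a hit. For scale, the ring once closed shows C9-C3 measuring 1.55 Å at the product end of the path and N2-C7 measuring 1.48 Å.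

How much bonding do those distances carry? A word on terms: by bond order is meant the Wiberg bond order in the IAO basis, by charge the IAO charge, at B3LYP-D3(BJ)/def2-SVP. With that settled, the bond order of C9-C3 at the transition state, 0.34, and that of N2-C7, 0.32, are about the same. The bonds already present in the partners come out with a C9-N8 bond order of 1.24 at the transition state, a C3-C7 bond order of 1.55 and an N8-N2 bond order of 2.26. Counting progress, the two forming bonds have made 34% of their change in bond order on average, and the analysis assigns a synchronicity of 0.95 at the transition state. As to where the saddle point lies on the way: the blind forecast that the transition state would be central does not hold: the transition state is early. Following the path through, along the path the bonds change in one stage.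

Which way does charge move between the partners? On the orbital side, the gap from the HOMO of partner A to the LUMO of partner B at B3LYP-D3(BJ)/def2-SVP, 4.9 eV, is smaller than the gap from the HOMO of partner B to the LUMO of partner A at B3LYP-D3(BJ)/def2-SVP, 6.0 eV. In the population analysis partner A has given up 0.11 e of charge at the transition state.

Only now do we need energies, and we fix the convention: barriers are counted from the complex of the two partners; unless something else is named they are given in free energy (harmonic, 1 M), in the gas phase, at PBE0-D3(BJ)/def2-TZVP//B3LYP-D3(BJ)/def2-SVP. We begin with the cost of bending each partner into its saddle-point shape, where the electronic distortion energy of partner A at B3LYP-D3(BJ)/def2-SVP in the gas phase, 18.6 kcal/mol, is larger than that of partner B, 8.7 kcal/mol. Set against this stands an electronic interaction energy of -19.6 kcal/mol between the two distorted partners at the transition state at B3LYP-D3(BJ)/def2-SVP in the gas phase. From the separated molecules the calculation yields a 7.6 kcal/mol barrier in electronic energy above the separated molecules at B3LYP-D3(BJ)/def2-SVP in the gas phase. Over the whole step we have a reaction energy in free energy (harmonic, 1 M) between the minima at the two ends of the path at PBE0-D3(BJ)/def2-TZVP//B3LYP-D3(BJ)/def2-SVP in the gas phase that comes to -28.5 kcal/mol. The quantity that was asked for comes out as an 18.2 kcal/mol barrier in free energy (harmonic, 1 M) above the complex of the two partners at PBE0-D3(BJ)/def2-TZVP//B3LYP-D3(BJ)/def2-SVP in the gas phase. Regarding this height, the blind forecast of 27.0 kcal/mol for the barrier in free energy (harmonic, 1 M) above the complex of the two partners at PBE0-D3(BJ)/def2-TZVP//B3LYP-D3(BJ)/def2-SVP in the gas phase was 8.8 kcal/mol too high.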